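Question: for the addition of `C[Si](C)(C)[CH:8]=[N+:2]=[N-:7]` to `[CH:1]1=[CH:5]C1`, what does "the barrier" come to in each kind of energy?

The bonds change within a ring of five atoms: C8, N2 and N7 of the diazo compound, C1 and C5 of the three-membered ring. In the labelled reaction `C[Si](C)(C)[CH:8]=[N+:2]=[N-:7].C1[CH:5]=[CH:1]1>>C[Si](C)(C)[C@@H:8]1[N:2]=[N:7][C@@H:1]2C[C@H:5]12`, C8 carries the trimethylsilyl group and N7 is the terminal nitrogen with the negative formal charge. Two bonds form. C8-C5 forms at the carbon end, and N7-C1 forms at the nitrogen end. C8-N2 drops to a single bond, and C5-C1 drops to a single bond as well. The product `C[Si](C)(C)[C@@H:8]1[N:2]=[N:7][C@@H:1]2C[C@H:5]12` keeps the three-membered ring and shares the edge between C1 and C5 with a new five-membered ring. Two molecules become one at a single saddle point. How high does that point lie, and how does the answer depend on the kind of energy in which it is quoted?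

A convention comes before any value: energies are given in electronic energy at ωB97M-V/def2-TZVP//B3LYP-D3(BJ)/def2-SVP in the gas phase, unless something else is named, and a barrier is counted from the separated molecules. On that footing the saddle point has a barrier in electronic energy above the separated molecules at ωB97M-V/def2-TZVP//B3LYP-D3(BJ)/def2-SVP in the gas phase that comes to 11.5 kcal/mol.

The vibrations of the nuclei enter next, and going from electronic energy to electronic energy with zero-point energy at B3LYP-D3(BJ)/def2-SVP in the gas phase raises the barrier, counted from the separated molecules, by 1.4 kcal/mol. The climb then stands as a barrier in electronic energy with zero-point energy above the separated molecules at ωB97M-V/def2-TZVP//B3LYP-D3(BJ)/def2-SVP in the gas phase that comes to 12.8 kcal/mol.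

The enthalpy of activation is the difference in heat content between the saddle point and the starting molecules, thermal energy included. For this step, going from electronic energy to enthalpy at B3LYP-D3(BJ)/def2-SVP in the gas phase moves the barrier, counted from the separated molecules, by 0.6 kcal/mol, which counts as about the same. The computed value is a barrier in enthalpy above the separated molecules at ωB97M-V/def2-TZVP//B3LYP-D3(BJ)/def2-SVP in the gas phase that comes to 12.1 kcal/mol.

What does the free energy do to the same saddle point? In the calculation, going from electronic energy to free energy (harmonic, 1 atm) at B3LYP-D3(BJ)/def2-SVP in the gas phase raises the barrier, counted from the separated molecules, by 13.8 kcal/mol. This leaves a barrier in free energy (harmonic, 1 atm) above the separated molecules at ωB97M-V/def2-TZVP//B3LYP-D3(BJ)/def2-SVP in the gas phase that comes to 25.3 kcal/mol.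

Does the treatment of the low modes matter here? With that treatment the result is a barrier in free energy (low modes after Grimme, 1 atm) above the separated molecules at ωB97M-V/def2-TZVP//B3LYP-D3(BJ)/def2-SVP in the gas phase that comes to 25.3 kcal/mol.

The standard state remains, and going from electronic energy to free energy (harmonic, 1 M) at B3LYP-D3(BJ)/def2-SVP in the gas phase raises the barrier, counted from the separated molecules, by 11.9 kcal/mol. The answer in that convention is a barrier in free energy (harmonic, 1 M) above the separated molecules at ωB97M-V/def2-TZVP//B3LYP-D3(BJ)/def2-SVP in the gas phase that comes to 23.4 kcal/mol.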